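The ring of five atoms in which the bonds change can be read off the reaction as drawn: `C1CC1[N+:5](=[CH2:3])[O-:9].C1COC([C:2]#[CH:1])O1>>C1COC([C:2]2=[CH:1][O:9][N:5](C3CC3)[CH2:3]2)O1`. It closes through C3, N5 and O9 of one partner and C1 and C2 of the other. The step drawn here, read from left to right, is a 1,3-dipolar cycloaddition of a nitrone to an alkyne.

One partner, `C1CC1[N+:5](=[CH2:3])[O-:9]`, carries a cyclopropyl ring on N5. N5 bears the formal positive charge; it is double-bonded to the methylene carbon C3 and single-bonded to O9, which bears the formal negative charge. The other partner, `C1COC([C:2]#[CH:1])O1`, is a terminal alkyne: C1 carries the one hydrogen, and C2 carries the dioxolane ring.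

In the drawn product, `C1COC([C:2]2=[CH:1][O:9][N:5](C3CC3)[CH2:3]2)O1`, two bonds have formed: C3-C2 and O9-C1. C3-N5 drops to a single bond, and C2-C1, triple in the alkyne, is a double bond there. In the new ring C1 is bound to O9 and still carries its hydrogen, while C3 is a methylene carbon between N5 and C2. The cyclopropyl ring and the dioxolane ring stand outside the five atoms and keep their drawn bonds.

The level is B3LYP-D3(BJ)/def2-SVP in the gas phase, the energies are given in electronic energy and a barrier is counted from the complex of the two partners, unless something else is named. Here, by bond order is meant the Wiberg bond order in the IAO basis, by charge the IAO charge.

Three questions remain for the calculation: where the transition state lies, how high the barrier is, and how far the forming bonds have changed there. The atoms to watch are C3 facing C2, and O9 facing C1. In the calculation, 1% into the stretch of the path in which the bonds change, the electronic energy at B3LYP-D3(BJ)/def2-SVP in the gas phase stands at 5.9 kcal/mol above the complex of the two partners; C3-C2 is 2.73 Å long (bond order 0.05), O9-C1 is 2.50 Å long (0.07).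

Where on the path does the transition state lie? The transition state comes at 43% of the stretch of the path in which the bonds change. And what do C3-C2 and O9-C1 look like at that saddle point? 43% into the stretch of the path in which the bonds change, the electronic energy at B3LYP-D3(BJ)/def2-SVP in the gas phase stands at 13.6 kcal/mol above the complex of the two partners; C3-C2 is 2.21 Å long (bond order 0.32), O9-C1 is 2.10 Å long (0.33).

How high is the barrier? The calculation arrives at a barrier of 13.6 kcal/mol at B3LYP-D3(BJ)/def2-SVP in the gas phase, in electronic energy, above the complex of the two partners. Right beside it stands a barrier of 17.2 kcal/mol at ωB97M-V/def2-TZVP//B3LYP-D3(BJ)/def2-SVP in the gas phase, in electronic energy, above the complex of the two partners.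

How far have the two forming bonds changed at the transition state? At the transition state the two forming bonds stand, on average, at 31% of their change in bond order; under 40% counts as early and over 60% as late, so it is early; the per cent of the stretch measures something else, the place on the way. Along the path the bonds change in one stage.

Attention stays on C3-C2 and O9-C1, the two bonds that close the ring. 99% into the stretch of the path in which the bonds change, the electronic energy at B3LYP-D3(BJ)/def2-SVP in the gas phase stands at 32.7 kcal/mol below the complex of the two partners; C3-C2 is 1.57 Å long (bond order 0.95), O9-C1 is 1.45 Å long (1.00). From the point at 99% of that stretch the energy has 12.2 kcal/mol yet to fall to the minimum at the product end of the path. For the whole step the calculation gives a -44.9 kcal/mol reaction energy at B3LYP-D3(BJ)/def2-SVP in the gas phase, in electronic energy, between the minima at the two ends of the path.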